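Let us start with the bonds that have to be made and broken in `CS(=O)(=O)[N:1]=[N+:3]=[N-:7].C[CH:8]=[CH2:4]>>CS(=O)(=O)[N:1]1[N:3]=[N:7][CH2:4][C@@H:8]1C`. Two bonds form, N1-C8 and N7-C4. On the drawing, no bond breaks outright, but C8-C4 drops to a single bond, and N1-N3 drops to a single bond as well.

Now read the two molecules with me. On the left you have `CS(=O)(=O)[N:1]=[N+:3]=[N-:7]`, methanesulfonyl azide. Its chain of three nitrogens runs N1, N3, N7. N1 carries the sulfonyl group, whose sulfur holds two oxygens and a methyl group; N3 has a formal plus charge and N7 a formal minus charge. Beside it you have `[CH2:4]=[CH:8]C`, propene. C8 and C4 share the double bond, C8 carries the methyl group, and C4 is the methylene end.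

Join N1 to C8 and N7 to C4, and the nitrogen chain closes on the two carbons. You get `C[C@H:8]1[CH2:4][N:7]=[N:3][N:1]1S(C)(=O)=O`, with a ring of five members: N1, N3, N7, C4 and C8. The sulfonyl group stays on N1, the methyl group stays on C8, and the formal charges are gone. N3 and N7 share the double bond of the ring, and C4 is now a ring methylene bonded to N7.

The step drawn here, read from left to right, is a 1,3-dipolar cycloaddition of an azide to an alkene.

You need two conventions to walk along the path. The level is B3LYP-D3(BJ)/def2-SVP in the gas phase, the energies are given in electronic energy and a barrier is counted from the complex of the two partners, unless something else is named. By bond order is meant the Wiberg bond order in the IAO basis, by charge the IAO charge.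

Keep your eye on two pairs of atoms, N1 with C8 and N7 with C4. 4% into the stretch of the path in which the bonds change, the electronic energy at B3LYP-D3(BJ)/def2-SVP in the gas phase stands at 11.0 kcal/mol above the complex of the two partners; N1-C8 is 2.56 Å long (bond order 0.06), N7-C4 is 2.56 Å long (0.07).

Where does the transition state lie? The transition state lies at 41% of the stretch of the path in which the bonds change. How high does it stand? In the calculation, the climb comes out as an 18.4 kcal/mol barrier at B3LYP-D3(BJ)/def2-SVP in the gas phase, in electronic energy, above the complex of the two partners. Beside it the calculation has a 22.3 kcal/mol barrier at ωB97M-V/def2-TZVP//B3LYP-D3(BJ)/def2-SVP in the gas phase, in electronic energy, above the complex of the two partners. How far have the bond changes come at that point? Judged by how far the bond changes have come at the transition state, 33% on average (under 40% early, over 60% late), the transition state is early; the per cent of the stretch says where it lies on the way, which is another measure. The path runs in one stage.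

Now take the other side of the transition state, and look at N1-C8 and N7-C4 once more. 97% into the stretch of the path in which the bonds change, the electronic energy at B3LYP-D3(BJ)/def2-SVP in the gas phase stands at 11.4 kcal/mol below the complex of the two partners; N1-C8 is 1.66 Å long (bond order 0.84), N7-C4 is 1.52 Å long (0.97). From the point at 97% of that stretch the energy has 11.0 kcal/mol yet to fall to the minimum at the product end of the path. The calculation gives a -22.4 kcal/mol reaction energy at B3LYP-D3(BJ)/def2-SVP in the gas phase, in electronic energy, between the minima at the two ends of the path.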